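What sits on each reacting atom in this step, and which bonds are new once the two molecules have become one?

Let us take it slowly and start with the groups on the reacting atoms, reading them from the drawing: `Clc1ccc([C:3]#[N+:7][S-:9])cc1.C[C:1]#[C:2]C=O>>C[c:1]1[c:3](-c2ccc(Cl)cc2)[n:7][s:9][c:2]1C=O`.

As drawn, from left to right, this step is a 1,3-dipolar cycloaddition of a nitrile sulfide to an alkyne.

In the left-hand molecule, C3 carries a benzene ring with a chlorine atom para to the point of attachment, and C3 is joined by a triple bond to N7. N7 bears a formal positive charge and is bonded to S9, the end of the chain, which bears a formal negative charge and has no further substituent. The other molecule is a small aldehyde with the carbon-carbon triple bond C1-C2 in its chain. A methyl group stands on C1, and the aldehyde group stands on C2. Neither of these two carbons carries a hydrogen.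

Now look at the right-hand side, which is one molecule, an isothiazole. Its five-membered ring runs through C1, C3, N7, S9 and C2. The C3-C1 bond is new, and it joins the carbon bearing the chlorophenyl ring to the carbon bearing the methyl group. The S9-C2 bond is new as well, and it joins the sulfur to the carbon bearing the aldehyde group. C3-N7 and C1-C2 are triple bonds on the left; on the right both are ring bonds, and their triple bonds are gone. Both formal charges are gone on this side too, at N7 and at S9.

The comparison is of electronic energies in the gas phase; the geometries come from B3LYP-D3(BJ)/def2-SVP and stay the same at both levels; a reaction energy is the difference between the separate, relaxed molecules of the two sides.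

This step's reaction energy is -78.9 kcal/mol at B3LYP-D3(BJ)/def2-SVP and -85.4 kcal/mol at ωB97M-V/def2-TZVP; the shift is -6.5 kcal/mol.

In this class, with 396 steps counted, the shift has a median of -6.5 kcal/mol, eight of ten from -8.3 kcal/mol to -4.7 kcal/mol; this step is among those counted and lies inside that span.

As to a further step of the class, take 6.5 kcal/mol off its reaction energy at B3LYP-D3(BJ)/def2-SVP to estimate the one at ωB97M-V/def2-TZVP, allowing 1.8 kcal/mol (how far that span reaches from its median); what the margin covers is the shift's spread among the counted steps, not the error of either level.

Worked on this step, -78.9 kcal/mol less 6.5 kcal/mol makes -85.4 kcal/mol: the value at ωB97M-V/def2-TZVP, to the tenth.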